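Which bonds have to be made and broken in `COc1cc[n:4]cc1.C[C:8]1(C(F)(F)F)[O:2][O:6]1>>COc1cc[n+:4]([O-:2])cc1.C[C:8](C(F)(F)F)=[O:6]`? N4-O2 is the new bond, and O2-O6 and O2-C8 are the two that break. As drawn, from left to right, this step is an oxidation of a pyridine at nitrogen to its N-oxide by a dioxirane.

What do you have on the left? The pyridine is a six-membered ring of five carbons and the nitrogen N4, with a methoxy group on the ring carbon para to N4. N4 carries no hydrogen and no substituent, and each of its two ring neighbours is a carbon bearing one hydrogen. The dioxirane is a three-membered ring of C8, O2 and O6. What sits on C8? It has four bonds: one each to O2 and O6, one to a methyl group and one to a trifluoromethyl group. Neither molecule on this side carries a formal charge.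

And on the right? O2 passes from the three-membered ring to N4, and that ring is gone. In the N-oxide, N4 bears a formal positive charge and O2 a formal negative charge, with N4 as the sole partner of O2. What becomes of the dioxirane? It ends as a ketone, in which O6-C8 rises to a double bond. O6 has lost O2 as its partner and is bonded to C8 alone. C8 has three neighbours in the ketone: O6, the methyl group and the trifluoromethyl group.

Each reaction energy is taken between the separate, relaxed molecules of the two sides; the geometries come from B3LYP-D3(BJ)/def2-SVP and stay the same at both levels; electronic energies in the gas phase are used throughout. For this step the calculation gives a reaction energy of -31.3 kcal/mol at B3LYP-D3(BJ)/def2-SVP and of -25.0 kcal/mol at ωB97M-V/def2-TZVP; that is a shift of +6.3 kcal/mol. Within the class, over 36 counted steps, shifts run from +6.2 kcal/mol to +7.7 kcal/mol in eight cases of ten, with a median of +6.8 kcal/mol; among those counted, this step lies inside that span. Given a further step of the class, add 6.8 kcal/mol to its reaction energy at B3LYP-D3(BJ)/def2-SVP to estimate the one at ωB97M-V/def2-TZVP, give or take 0.9 kcal/mol (how far that span reaches from its median); that margin is on the change of level alone. This step by the rule: -31.3 kcal/mol plus 6.8 kcal/mol comes to -24.5 kcal/mol, against -25.0 kcal/mol at ωB97M-V/def2-TZVP; the two values lie 0.5 kcal/mol apart, inside the margin; if the 6.8 kcal/mol is left out, the gap comes to 6.3 kcal/mol.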